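What sits on and next to the reacting atoms in `C[SiH:5](C)[O:1]/[CH:7]=[CH:2]\[C:8](C1CCC1)=[O:6]>>C[SiH:5](C)[O:6]/[C:8](C1CCC1)=[CH:2]\[CH:7]=[O:1]`? Si5 carries two methyl groups and one hydrogen, and in the reactant its fourth bond runs to O1. O1 is bonded to C7, a carbon with one hydrogen. C7 is doubly bonded to C2, which also carries one hydrogen. C2 is singly bonded to C8. C8 carries the cyclobutyl group and is doubly bonded to O6.

As drawn, from left to right, this step is a 1,5-shift of a silyl group between the two oxygens of a silyl enol ether of a 1,3-dicarbonyl compound.

What stands at each end of the step? The reactant is a cyclobutyl ketone: O6 is its carbonyl oxygen, and the dimethylsilyl group stands on O1 at the other end of the chain of atoms. The product carries the dimethylsilyl group on O6, and C7 with O1 is now an aldehyde group, its one hydrogen on C7. The cyclobutyl group stays on C8 at both ends of the step, and the two methyl groups and the hydrogen stay on Si5.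

Which bonds to silicon change? One bond forms and one breaks: O6-Si5 is the new bond, and O1-Si5 is lost.

What happens along the chain between the two oxygens? C7, C2 and C8 lie between O1 and O6, and four bonds of this chain change as drawn. C8-C2 rises to a double bond, and C7-O1 rises to a double bond. O6-C8 drops to a single bond, and C2-C7 drops to a single bond. Double and single bonds thus trade places along the chain. The carbon skeleton stays intact: every carbon keeps its neighbours.

Which neighbours do the two oxygens have in the product? O1 ends with C7 as its sole neighbour, and O6 is bonded to both C8 and Si5.

How far along its path does the saddle point of this step lie, and where does that stand among steps of its class?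

Counted from the minimum at the reactant end of the path, the energies are electronic, at B3LYP-D3(BJ)/def2-SVP in the gas phase; how far a bond has come is measured by the share made of its change in Wiberg bond order from end to end of the path. 7.7 kcal/mol up to the saddle point, -1.2 kcal/mol from end to end of the path. The saddle point in numbers: O6-Si5 1.94 Å (bond order 0.46) and O1-Si5 1.93 Å (bond order 0.45). There the two forming and breaking bonds have come 49% of their way on the mean; in its class, 31 steps computed alike, the median is 50% and eight of ten lie between 49% and 50%: this step lies at the lower edge of that span, within a point of its end. Up to a reaction energy of +0.7 kcal/mol, their median, these steps make up the less uphill half, with saddle points at a median of 49%; the other half at 50%: within a point of each other: in this class the two halves do not part; this step is of the less uphill half. Three classes, computed alike and ordered by their median reaction energies, each with that median and, behind it, the median of how far the bonds have come at its saddle points: 286 steps of the kind a [4+2] cycloaddition of an alpha-oxoketene with an alkyne to a 4H-pyran-4-one: -58.4 kcal/mol, 24%; 212 steps of the kind a 1,3-dipolar cycloaddition of an azimine to an alkene: -29.1 kcal/mol, 38%; this step's own class, 31 steps: +0.7 kcal/mol, 50%. A next step of this step's class has one point to allow for around the class's median: eight of ten or more of its steps keep within that.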